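Bonds to make in `Cl/[CH:4]=[CH:9]/[CH:1]=[CH2:3].Fc1cccc(C[CH:6]=[O:8])c1>>Fc1cccc(C[C@H:6]2[CH2:3][CH:1]=[CH:9][C@H:4](Cl)[O:8]2)c1`: C3-C6 and C4-O8. C3 is the methylene end of the chain in `[CH2:3]=[CH:1]/[CH:9]=[CH:4]/Cl`, and C4, at the other end, carries the chlorine. C6 is the aldehyde carbon of `[O:8]=[CH:6]Cc1cccc(F)c1`, and O8 is its oxygen. No bond breaks outright in the drawing, but C6-O8 drops to a single bond, C3-C1 drops to a single bond, C9-C4 drops to a single bond, and C1-C9 rises to a double bond. In `Fc1cccc(C[C@H:6]2[CH2:3][CH:1]=[CH:9][C@H:4](Cl)[O:8]2)c1` that gives a ring of six atoms, running O8, C4, C9, C1, C3, C6, with the chlorine still on C4 and the fluorophenylmethyl group on C6.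

The step drawn here, read from left to right, is a hetero-Diels-Alder reaction of a diene with a heterodienophile.

At the saddle point the reacting atoms form a ring of six atoms, and the shape is exo. That saddle point and the minima on both sides were optimised at B3LYP-D3(BJ)/def2-SVP, and every other level here is a single point on those structures. How high is the saddle point above the separated molecules, and where do the products land? How far does each number differ from level to level?

Unless something else is named, barriers are counted from the separated molecules and given in electronic energy, in the gas phase, at B3LYP-D3(BJ)/def2-SVP. The calculation gives a barrier that comes to 17.1 kcal/mol in electronic energy above the separated molecules at B3LYP-D3(BJ)/def2-SVP in the gas phase. For the whole step it has a -34.0 kcal/mol reaction energy in electronic energy between the separate, relaxed molecules of the two sides at B3LYP-D3(BJ)/def2-SVP in the gas phase.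

Note to self: keep the basis set and swap the functional. That single point comes out with a barrier that comes to 15.1 kcal/mol in electronic energy above the separated molecules at PBE0-D3(BJ)/def2-SVP//B3LYP-D3(BJ)/def2-SVP in the gas phase. For the two sides it has a -41.8 kcal/mol reaction energy in electronic energy between the separate, relaxed molecules of the two sides at PBE0-D3(BJ)/def2-SVP//B3LYP-D3(BJ)/def2-SVP in the gas phase. In electronic energy in the gas phase, the change from B3LYP-D3(BJ)/def2-SVP to PBE0-D3(BJ)/def2-SVP//B3LYP-D3(BJ)/def2-SVP lowers the barrier, counted from the separated molecules, by 2.0 kcal/mol.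

Next, keep that functional and swap the basis set. Now the step shows a barrier that comes to 18.6 kcal/mol in electronic energy above the separated molecules at PBE0-D3(BJ)/def2-TZVP//B3LYP-D3(BJ)/def2-SVP in the gas phase. Its two sides are separated by a -35.5 kcal/mol reaction energy in electronic energy between the separate, relaxed molecules of the two sides at PBE0-D3(BJ)/def2-TZVP//B3LYP-D3(BJ)/def2-SVP in the gas phase. In electronic energy in the gas phase, the change from B3LYP-D3(BJ)/def2-SVP to PBE0-D3(BJ)/def2-TZVP//B3LYP-D3(BJ)/def2-SVP raises the barrier, counted from the separated molecules, by 1.5 kcal/mol.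

Last, a different functional on that same basis set. This single point yields a barrier that comes to 24.9 kcal/mol in electronic energy above the separated molecules at ωB97X-D/def2-TZVP//B3LYP-D3(BJ)/def2-SVP in the gas phase. The two sides come out with a -31.5 kcal/mol reaction energy in electronic energy between the separate, relaxed molecules of the two sides at ωB97X-D/def2-TZVP//B3LYP-D3(BJ)/def2-SVP in the gas phase. In electronic energy in the gas phase, the change from B3LYP-D3(BJ)/def2-SVP to ωB97X-D/def2-TZVP//B3LYP-D3(BJ)/def2-SVP raises the barrier, counted from the separated molecules, by 7.8 kcal/mol.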